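In `COC[CH2:9][OH:3].Clc1ccc([N:8]=[CH2:4])cc1>>COC[CH:9]=[O:3].Clc1ccc([NH:8][CH3:4])cc1`, two molecules stand on the left. C9 carries the oxygen O3, the hydrogen H9, a further hydrogen and a methoxymethyl group, and O3 carries the hydrogen H3. C4 is a methylene end, joined by a double bond to N8, and N8 carries a benzene ring with a chlorine atom para to it. On the right, C9 and O3 are joined by a double bond in an aldehyde group. The former H9 now sits on C4, the former H3 sits on N8, and C4 and N8 are joined by a single bond, with C4 now a methyl group on N8. The methoxymethyl group and the chlorinated ring stand unchanged on both sides.

As drawn, from left to right, this step is an uncatalysed transfer of two hydrogens from an alcohol to an imine.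

Two bonds break, H9-C9 and O3-H3, and two form, H9-C4 and H3-N8. C9-O3 gains double-bond character, and C4-N8 drops to a single bond. The hydrogens that move, H9 and H3, leave the neighbouring atoms C9 and O3 and arrive on the neighbouring atoms C4 and N8.

Following these atoms along the path takes energies and bond orders. Unless something else is named, an energy here is an electronic energy at B3LYP-D3(BJ)/def2-SVP in the gas phase and a barrier is counted from the complex of the two partners. By bond order is meant the Wiberg bond order in the IAO basis. The atoms to watch are H9 and H3. Once 6% of the stretch of the path in which the bonds change lies behind, the electronic energy at B3LYP-D3(BJ)/def2-SVP in the gas phase has come to 11.4 kcal/mol above the complex of the two partners; H9-C4 measures 1.88 Å (bond order 0.06), H3-N8 measures 1.64 Å (0.15), H9-C9 measures 1.11 Å (0.88), O3-H3 measures 0.99 Å (0.73).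

Where does the transition state lie? The transition state comes at 46% of the stretch of the path in which the bonds change.

How far have the four forming and breaking bonds come there? Early or late is judged here by the bond orders: on average the four forming and breaking bonds have come 47% of their way at the transition state (early under 40%, late over 60%), which makes it central; the place on the way, in per cent of the stretch, is a second measure. Along the path the bonds change in one stage.

How high is the transition state above the complex of the two partners? The climb comes out as a barrier of 26.9 kcal/mol at B3LYP-D3(BJ)/def2-SVP in the gas phase, in electronic energy, above the complex of the two partners. Right beside it stands a barrier of 33.4 kcal/mol at ωB97M-V/def2-TZVP//B3LYP-D3(BJ)/def2-SVP in the gas phase, in electronic energy, above the complex of the two partners.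

What do H9 and H3 show at the point nearest the transition state? Once 48% of the stretch of the path in which the bonds change lies behind, the electronic energy at B3LYP-D3(BJ)/def2-SVP in the gas phase has come to 26.8 kcal/mol above the complex of the two partners; H9-C4 measures 1.48 Å (bond order 0.38), H3-N8 measures 1.15 Å (0.59), H9-C9 measures 1.29 Å (0.54), O3-H3 measures 1.35 Å (0.29).

Beyond the transition state, the atoms to look at are C4 and N8, the new partners of H9 and H3, and C9 and O3, the atoms they leave. Once 73% of that stretch lies behind, the energy has come to 9.9 kcal/mol; H9-C4 measures 1.13 Å (bond order 0.82), H3-N8 measures 1.02 Å (0.80), H9-C9 measures 1.70 Å (0.12), O3-H3 measures 1.61 Å (0.10). From the point at 73% of that stretch the energy has 20.6 kcal/mol yet to fall to the minimum at the product end of the path. The step has a reaction energy of -10.7 kcal/mol at B3LYP-D3(BJ)/def2-SVP in the gas phase, in electronic energy, between the minima at the two ends of the path.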